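Take this reaction and begin with the groups around the reacting atoms: `C1CC1/[C:7]([CH3:5])=[CH:3]/[CH:4]=[O:6]>>C1CC1[C:7](=[CH2:5])/[CH:3]=[CH:4]\[OH:6]`. Which carbon carries H5? C5, a methyl carbon on C7. C7 also bears a cyclopropyl group and is double-bonded to C3. C3 carries one hydrogen and is bonded to C4, the aldehyde carbon, whose oxygen is O6. The step drawn here, read from left to right, is a [1,5] sigmatropic shift of hydrogen from a methyl group, cis to the carbonyl group, to the oxygen of an enone or enal, giving a dienol. Which bonds change? H5-C5 breaks and H5-O6 forms. Along the chain, C5-C7 rises to a double bond, C7-C3 drops to a single bond, C3-C4 rises to a double bond, and C4-O6 drops to a single bond. What do you have at the end? O6 bears the former H5 as a hydroxyl group, and C5 is a methylene end. In the steps of this class one molecule passes through the saddle point; either barrier is a height above the reactant at its lowest located minimum; energies, harmonic frequencies and geometries are from B3LYP-D3(BJ)/def2-SVP, gas phase. The energy that vibrations keep at absolute zero, the zero-point energy, differs between starting point and saddle point: that difference is added to the electronic barrier. This step shows 27.0 kcal/mol as electronic barrier and 24.6 kcal/mol with zero-point energy, hence a correction of -2.4 kcal/mol. Among 225 steps of this class the correction runs from -2.8 kcal/mol to -2.5 kcal/mol in four cases of five, with -2.6 kcal/mol as its median; the step told here lies over that range. With only the electronic barrier of a further step in hand: take off 2.6 kcal/mol, keep 0.2 kcal/mol as margin; at least four of five counted steps lay inside. 27.0 kcal/mol less 2.6 kcal/mol leaves 24.4 kcal/mol; computed: 24.6 kcal/mol; the gap, 0.2 kcal/mol, lies inside the margin; the margin is the longer of that range's two sides from the median, so a step beyond the end nearer the median can still lie inside it.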